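Look at what sits on the reacting atoms in `CC/[N:6]=[CH:4]/[CH:2]=[N+:3]=[N-:7]>>CC[n:6]1[cH:4][cH:2][n:3][n:7]1`: an ethyl group on N6, and on N7 no group at all, only its partner N3. As drawn, from left to right, this step is a ring closure of an alpha-diazoimine to a 1,2,3-triazole. What is the molecule on the left? It is an open chain: N6 carries a double bond to C4, C4 carries one hydrogen and a single bond to C2, and C2 carries one hydrogen and a double bond to N3. The diazo unit closes the chain, with a formal positive charge on N3 and a formal negative charge on N7. And on the right? You see a neutral ring of five atoms: N6, C4, C2, N3 and N7. Which bond is new? N6-N7 forms, and it is the one new bond. No bond is lost. C4-C2 gains double-bond character, and N6-C4 and C2-N3 each drop to a single bond. A reaction energy is the difference between the reactant and the product, each at its lowest located minimum; the geometries come from B3LYP-D3(BJ)/def2-SVP and stay the same at both levels; all energies are electronic energies in the gas phase. At B3LYP-D3(BJ)/def2-SVP this step's reaction energy is -22.7 kcal/mol; at ωB97M-V/def2-TZVP it is -26.9 kcal/mol: a shift of -4.2 kcal/mol. Within the class, over 92 counted steps, the same change of level shifts the reaction energy by -4.5 kcal/mol in the median, by -5.7 kcal/mol to -3.9 kcal/mol in eight of ten; this step is among those counted and lies inside that span. For a further step of this class, its reaction energy at B3LYP-D3(BJ)/def2-SVP less 4.5 kcal/mol stands for the one at ωB97M-V/def2-TZVP, give or take 1.2 kcal/mol, as far as that span reaches from the median; what the margin covers is the shift's spread among the counted steps, not the error of either level. On this step: -22.7 kcal/mol less 4.5 kcal/mol gives -27.2 kcal/mol; at ωB97M-V/def2-TZVP the calculation gives -26.9 kcal/mol, a gap of 0.3 kcal/mol, inside the margin.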